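`CC(C)(C)OC(=O)[CH:3]=[N+:7]=[N-:6].Br[C:1]#[CH:8]`

Five atoms carry every change of this step, and at the saddle point they form a ring of five atoms: C3, N7 and N6 of the diazo ester `CC(C)(C)OC(=O)[CH:3]=[N+:7]=[N-:6]`, and C1 and C8 of the bromoalkyne `Br[C:1]#[CH:8]`. In the diazo ester, C3 bears one hydrogen and the tert-butyl ester group, N7 is drawn with a positive formal charge, and the terminal N6 with a negative one. In the alkyne, C1 bears the bromine and C8 the hydrogen. Two bonds form: C3-C8 closes between the two carbons that carry hydrogen, and N6-C1 closes between the terminal nitrogen and the brominated carbon. Within the drawn structures, C3-N7 drops to a single bond and the triple bond C8-C1 becomes a double bond. The product is `CC(C)(C)OC(=O)[C@@H:3]1[N:7]=[N:6][C:1](Br)=[CH:8]1`, a heterocycle in which both formal charges are gone, C3 has four single bonds, and the bromine stands on a ring carbon next to nitrogen. In the transition state, the ester carbonyl group is s-trans to the reacting C3-N7 double bond.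

The saddle point and the minima on both sides were optimised at B3LYP-D3(BJ)/def2-SVP in the gas phase; every other level enters as single points on those geometries. How high is the barrier at the level of the geometries, and how much energy does the ring closure set free? What does the dispersion term contribute? Which barrier does each other level give on the same geometries?

As to the convention, what follows is electronic energy at B3LYP-D3(BJ)/def2-SVP in the gas phase wherever nothing else is named, with each barrier counted from the separated molecules. For the cycloaddition the calculation finds a barrier of 14.5 kcal/mol in electronic energy above the separated molecules at B3LYP-D3(BJ)/def2-SVP in the gas phase. The product side is reached with a -49.5 kcal/mol reaction energy in electronic energy between the separate, relaxed molecules of the two sides at B3LYP-D3(BJ)/def2-SVP in the gas phase.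

The dispersion term comes next. Leaving it out gives a barrier of 21.1 kcal/mol in electronic energy above the separated molecules at B3LYP/def2-SVP//B3LYP-D3(BJ)/def2-SVP in the gas phase. Accordingly, at B3LYP-D3(BJ)/def2-SVP, in electronic energy, the D3(BJ) dispersion term lowers the barrier, counted from the separated molecules, by 6.5 kcal/mol. The reaction energy belonging to this level is a -43.5 kcal/mol reaction energy in electronic energy between the separate, relaxed molecules of the two sides at B3LYP/def2-SVP//B3LYP-D3(BJ)/def2-SVP in the gas phase.

The other basis set is then taken with the dispersion term kept in place. On the same geometries the cycloaddition has a barrier of 16.7 kcal/mol in electronic energy above the separated molecules at B3LYP-D3(BJ)/def2-TZVP//B3LYP-D3(BJ)/def2-SVP in the gas phase. Set against the level of the geometries, going from B3LYP-D3(BJ)/def2-SVP to B3LYP-D3(BJ)/def2-TZVP//B3LYP-D3(BJ)/def2-SVP, in electronic energy in the gas phase, raises the barrier, counted from the separated molecules, by 2.1 kcal/mol. Beside it stands a -45.1 kcal/mol reaction energy in electronic energy between the separate, relaxed molecules of the two sides at B3LYP-D3(BJ)/def2-TZVP//B3LYP-D3(BJ)/def2-SVP in the gas phase.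

Two further levels share one name and differ in the basis set. With the first of them, going from B3LYP-D3(BJ)/def2-SVP to PBE0-D3(BJ)/def2-SVP//B3LYP-D3(BJ)/def2-SVP, in electronic energy in the gas phase, moves the barrier, counted from the separated molecules, by 0.6 kcal/mol, which counts as about the same, and the ring closure comes with a -57.6 kcal/mol reaction energy in electronic energy between the separate, relaxed molecules of the two sides at PBE0-D3(BJ)/def2-SVP//B3LYP-D3(BJ)/def2-SVP in the gas phase. With the second, going from B3LYP-D3(BJ)/def2-SVP to PBE0-D3(BJ)/def2-TZVP//B3LYP-D3(BJ)/def2-SVP, in electronic energy in the gas phase, raises the barrier, counted from the separated molecules, by 1.1 kcal/mol, and the computed counterpart for the product side is a -54.9 kcal/mol reaction energy in electronic energy between the separate, relaxed molecules of the two sides at PBE0-D3(BJ)/def2-TZVP//B3LYP-D3(BJ)/def2-SVP in the gas phase.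

One level remains. Here the step comes with a barrier of 20.1 kcal/mol in electronic energy above the separated molecules at M06-2X/def2-TZVP//B3LYP-D3(BJ)/def2-SVP in the gas phase. For the two sides of the reaction the single points on those geometries give a -46.5 kcal/mol reaction energy in electronic energy between the separate, relaxed molecules of the two sides at M06-2X/def2-TZVP//B3LYP-D3(BJ)/def2-SVP in the gas phase. Against the starting level, going from B3LYP-D3(BJ)/def2-SVP to M06-2X/def2-TZVP//B3LYP-D3(BJ)/def2-SVP, in electronic energy in the gas phase, raises the barrier, counted from the separated molecules, by 5.6 kcal/mol.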